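What happens between these two molecules, and how high is the barrier of the step?

Start with what sits on the atoms that react, and keep the drawing in view: `C/[N+:6]([CH2-:4])=[CH:5]\C#N.O=[N+]([O-])[CH:9]=[CH2:2]>>C[N:6]1[CH2:4][C@H:9]([N+](=O)[O-])[CH2:2][C@@H:5]1C#N`. The step drawn here, read from left to right, is a 1,3-dipolar cycloaddition of an azomethine ylide to an alkene.

In the ylide, N6 carries a methyl group and a formal positive charge. One neighbour, C4, is a methylene end with a formal negative charge. The other neighbour, C5, is joined to N6 by a double bond as drawn and bears one hydrogen and a cyano group. The alkene is nitroethene: C9 bears one hydrogen and the nitro group, and C2 is a methylene end with no substituent. So each molecule has one carbon end with a substituent and one with hydrogens alone.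

The labels pair these ends as follows: C5, with its cyano group, meets C2, and C4 meets C9, with its nitro group. Two bonds form, C5-C2 and C4-C9. The double bond of the alkene, C2-C9, drops to a single bond, and so does that of the ylide, C5-N6. C4-N6 is drawn as a single bond on both sides of the arrow.

The product holds a new five-membered ring with nitrogen as its one heteroatom. In it N6 still bears the methyl group and has no formal charge, C5 bears the cyano group and C9 the nitro group, and the methylene C2 stands between those two carbons. Both C5 and C9 are drawn with a defined configuration. The transition state of this step has the endo shape.

Both barriers are electronic energies in the gas phase, counted from the complex of the two partners, on geometries from B3LYP-D3(BJ)/def2-SVP. The two molecules first bind to a complex that lies 11.1 kcal/mol below them at B3LYP-D3(BJ)/def2-SVP; the saddle point lies above that complex and 10.4 kcal/mol below the separated molecules: hence the barriers here count from the complex. Keep basis-set superposition in mind: with a double-zeta basis, partners that sit close use each other's basis functions, so the complex and the saddle point both come out a few kcal/mol too low relative to the separated molecules. This step's barrier reads 0.7 kcal/mol at B3LYP-D3(BJ)/def2-SVP and 1.2 kcal/mol at ωB97M-V/def2-TZVP, a move by +0.5 kcal/mol. In its class, 308 steps computed alike, the same change comes to +1.5 kcal/mol in the median and to between +0.4 kcal/mol and +2.5 kcal/mol in eight of ten: this step lies inside that span. A next step of this class computed alike: its barrier at B3LYP-D3(BJ)/def2-SVP plus the class's median, give or take 1.1 kcal/mol, is what to expect at ωB97M-V/def2-TZVP: it held in eight of ten or more of these steps. For this step too the sum came within the allowance: 2.2 kcal/mol, 1.0 kcal/mol from its barrier at ωB97M-V/def2-TZVP; without the median added the miss is 0.5 kcal/mol; this step is one of the 308 steps counted.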